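Start with what is drawn: `CC(=O)/[CH:2]=[N+:6](\C)[CH2-:8].CO[C:4](C)=[CH2:3]>>CO[C@:4]1(C)[CH2:8][N:6](C)[C@@H:2](C(C)=O)[CH2:3]1`. On the left, C2 carries a hydrogen and an acetyl group, and C2 is double-bonded to N6. N6 bears a methyl group and the formal positive charge. Its other carbon neighbour, C8, is a methylene end with the formal negative charge. In the second molecule, C3 is the bare methylene end of the carbon-carbon double bond, while C4, at the other end, holds a methoxy group and a methyl group.

Now the right-hand side. Two bonds form, C2-C3 and C8-C4, and C2-N6 and C3-C4 each drop to a single bond. Each new bond joins a methylene carbon to a carbon that carries a substituent. The product is a five-membered ring containing N6, with the acetyl group still on C2 and the methoxy and methyl groups both on C4.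

The step drawn here, read from left to right, is a 1,3-dipolar cycloaddition of an azomethine ylide to an alkene.

The calculation located a saddle point of endo shape for this step, with the acetyl carbonyl group s-cis to the reacting double bond beside it, and this saddle point and the minima on both sides were optimised at B3LYP-D3(BJ)/def2-SVP in the gas phase. Three other levels stand beside that one, each a single point on those structures. How large is the shift in the barrier on going to each of them? How high is the barrier at each level? And what reaction energy does each level give?

The setting, unless another is named: electronic energy, B3LYP-D3(BJ)/def2-SVP, the gas phase, with a barrier measured from the separated molecules.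

Take the levels in turn, beginning with the two that keep the basis set. In electronic energy in the gas phase, the change from B3LYP-D3(BJ)/def2-SVP to B3LYP/def2-SVP//B3LYP-D3(BJ)/def2-SVP raises the barrier, counted from the separated molecules, by 9.9 kcal/mol. Next, with another functional on that basis set, in electronic energy in the gas phase, the change from B3LYP-D3(BJ)/def2-SVP to PBE0-D3(BJ)/def2-SVP//B3LYP-D3(BJ)/def2-SVP lowers the barrier, counted from the separated molecules, by 1.4 kcal/mol. The final level has a new functional and a new basis set: in electronic energy in the gas phase, the change from B3LYP-D3(BJ)/def2-SVP to ωB97X-D/def2-TZVP//B3LYP-D3(BJ)/def2-SVP raises the barrier, counted from the separated molecules, by 5.1 kcal/mol.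

With the shifts in hand, the barriers themselves can be set out, starting from the geometry's own level. With the saddle point and the minima on both sides kept as optimised at B3LYP-D3(BJ)/def2-SVP, the barrier in electronic energy above the separated molecules in the gas phase comes to 8.3 kcal/mol at B3LYP-D3(BJ)/def2-SVP, 18.2 kcal/mol at B3LYP/def2-SVP, 6.9 kcal/mol at PBE0-D3(BJ)/def2-SVP and 13.4 kcal/mol at ωB97X-D/def2-TZVP.

Now the other end of the step, the closed ring set against the two starting molecules. The calculation arrives at a reaction energy of -46.4 kcal/mol at B3LYP-D3(BJ)/def2-SVP in the gas phase, in electronic energy, between the separate, relaxed molecules of the two sides. Beside it stands a reaction energy of -37.0 kcal/mol at B3LYP/def2-SVP//B3LYP-D3(BJ)/def2-SVP in the gas phase, in electronic energy, between the separate, relaxed molecules of the two sides. Then comes a reaction energy of -55.8 kcal/mol at PBE0-D3(BJ)/def2-SVP//B3LYP-D3(BJ)/def2-SVP in the gas phase, in electronic energy, between the separate, relaxed molecules of the two sides. Closing the series is a reaction energy of -51.2 kcal/mol at ωB97X-D/def2-TZVP//B3LYP-D3(BJ)/def2-SVP in the gas phase, in electronic energy, between the separate, relaxed molecules of the two sides. Endo and exo go by the alkene's methyl group here, and not by its ether group.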